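`CO/[CH:7]=[CH:3]/[CH:9]=[CH:2]/C.FC(F)(F)[CH:4]=[O:5]>>CO[C@H:7]1[CH:3]=[CH:9][C@@H:2](C)[C@@H:4](C(F)(F)F)[O:5]1`

`C/[CH:2]=[CH:9]/[CH:3]=[CH:7]/C=O.FC(F)(F)[CH:4]=[O:5]>>C[C@@H:2]1[CH:9]=[CH:3][C@H:7](C=O)[O:5][C@@H:4]1C(F)(F)F`

One class holds both reactions shown: taken from left to right as drawn, either one is a hetero-Diels-Alder reaction of a diene with a heterodienophile.

In both the methoxy member and the formyl member, the left-hand side holds two molecules: a diene with the carbon chain C7-C3-C9-C2 and a methyl group on C2, and an aldehyde with a trifluoromethyl group on C4, whose carbonyl is C4-O5. The right-hand side of each is one molecule, a six-membered ring of C7, C3, C9, C2, C4 and O5. That ring has two bonds that the left-hand side lacks, C2-C4 and C7-O5. The double bonds C3-C7, C2-C9 and C4-O5 of the left-hand side are gone: each drops to a single bond. C9-C3, drawn single on the left-hand side, rises to a double bond. C7, C2 and C4 are drawn as stereocentres on the right-hand side. The one group that is changed stands on C7: a methoxy group, joined through its oxygen, in the methoxy member, and a formyl group, joined through its carbon, in the formyl member. On the left-hand side it sits on a terminal carbon of the diene, an atom whose bonds change. On the right-hand side it sits on that same atom, the ring carbon bonded to O5.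

Lower means more negative or less positive, and a lower member is named only where the two differ by more than 1.0 kcal/mol; either member's reaction energy is a difference between the separate, relaxed molecules of the two sides: right-hand side less left-hand side; at neither level is a structure relaxed again: reactants and products stand as optimised at B3LYP-D3(BJ)/def2-SVP; neither the kind of energy nor the medium changes: each number is an electronic reaction energy in the gas phase.

For the reaction energy at B3LYP/def2-SVP the calculation returns -25.7 kcal/mol for the methoxy member and -18.0 kcal/mol for the formyl member; the difference comes to 7.7 kcal/mol, and the lower value belongs to the methoxy member.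

At B3LYP-D3(BJ)/def2-SVP the methoxy member shows a reaction energy of -34.3 kcal/mol, the formyl member one of -26.0 kcal/mol: the methoxy member is lower in reaction energy by 8.3 kcal/mol.

The difference, the formyl member's reaction energy less the methoxy member's, is what a formal exchange would cost or give: the formyl member's reaction forwards together with the methoxy member's backwards.

The step from B3LYP/def2-SVP to B3LYP-D3(BJ)/def2-SVP changes the reaction energy of the methoxy member by -8.6 kcal/mol and that of the formyl member by -8.0 kcal/mol; the difference reads +7.7 kcal/mol at B3LYP/def2-SVP and +8.3 kcal/mol at B3LYP-D3(BJ)/def2-SVP and so changes by 0.6 kcal/mol.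

From 1,358 reactions of this class 1,499 pairs were formed and counted: signs aside, the median is 6.8 kcal/mol for a reaction energy's shift and 0.4 kcal/mol for a difference's change, and 1.3 kcal/mol bounds the change in eight pairs out of ten; of 1,148 pairs with a lower member at B3LYP/def2-SVP, that member is still the lower at B3LYP-D3(BJ)/def2-SVP in 1,013, the other one in 6, and the call is too close in 129; this pair is one of the pairs counted for the class.

For a pair of the class that was not counted, carry the difference at B3LYP/def2-SVP over unchanged; eight times out of ten the difference at B3LYP-D3(BJ)/def2-SVP lies within 1.3 kcal/mol of that; the ranking is kept in 1,013 of 1,148 ranked pairs; one reaction energy alone shifts by 6.8 kcal/mol in the median, at least double the 0.4 kcal/mol of a difference; what is measured is the change of level, not the error of either level.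

This pair's own difference changes by 0.6 kcal/mol between the two settings, within the rule's 1.3 kcal/mol; the methoxy member stays the lower member, at B3LYP/def2-SVP and at B3LYP-D3(BJ)/def2-SVP.

How often such an estimate holds was counted on some computed cases of the class; for further cases it may hold less often.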